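Let us begin with the bonds to be made in `[CH:9]#[N+:5][CH2-:7].COC[C:8]#[CH:1]>>COC[C:8]1=[CH:1][CH2:7][N:5]=[CH:9]1`: C9-C8 forms, C7-C1 forms, and no atom leaves either partner. We write the left-hand partner on the board as `[CH:9]#[N+:5][CH2-:7]`. It is a chain of three heavy atoms, with C9 at one end, C7 at the other and N5 between them. N5 carries a formal plus charge and C7 a formal minus charge. C9 bears one hydrogen and C7 bears two. The right-hand partner is `COC[C:8]#[CH:1]`, where C8 and C1 share a triple bond. C8 bears the methoxymethyl group and C1 bears a hydrogen.

Now we pair the ends. C9 reaches C8 and C7 reaches C1, so the chain of the one partner spans the triple bond of the other. Each of C8 and C1 picks up a new carbon neighbour, and N5 takes no new bond of its own. The product `COCC1=CCN=C1` has a five-membered ring. With its labels we write it as `COC[C:8]1=[CH:1][CH2:7][N:5]=[CH:9]1`. Walking round the ring, we meet C8, C1, C7, N5 and C9, and the methoxymethyl group stays on C8. C8 and C1 share a double bond in that ring, N5-C9 has dropped from a triple to a double bond, and the formal charges on N5 and C7 are gone.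

As drawn, from left to right, this step is a 1,3-dipolar cycloaddition of a nitrile ylide to an alkyne.

We fix our terms for the walk along the path: by bond order is meant the Wiberg bond order in the IAO basis, by charge the IAO charge. For the heights, energies are given in electronic energy at B3LYP-D3(BJ)/def2-SVP in the gas phase and a barrier is counted from the complex of the two partners, unless something else is named.

Along the path, the pairs to watch are C9-C8 and C7-C1. The point at 1% of the stretch of the path in which the bonds change has an electronic energy at B3LYP-D3(BJ)/def2-SVP in the gas phase of 4.7 kcal/mol above the complex of the two partners, with 2.72 Å for C9-C8 (bond order 0.06), 2.71 Å for C7-C1 (0.06).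

Where does the transition state lie? 25% of the stretch of the path in which the bonds change lies before the transition state.

How high does it stand? The calculation gives a barrier that comes to 8.1 kcal/mol above the complex of the two partners, in electronic energy at B3LYP-D3(BJ)/def2-SVP in the gas phase. Beside it we write a barrier that comes to 9.7 kcal/mol above the complex of the two partners, in electronic energy at ωB97M-V/def2-TZVP//B3LYP-D3(BJ)/def2-SVP in the gas phase.

How far have the bond changes come at that transition state? Judged by how far the bond changes have come at the transition state, 19% on average (under 40% early, over 60% late), the transition state is early; the per cent of the stretch says where it lies on the way, which is another measure.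

The path runs in one stage.

We carry on along the path and return to the two pairs of atoms on the board. What are the distances and bond orders of C9-C8 and C7-C1 near the close of the stretch? The point at 99% of the stretch of the path in which the bonds change has an electronic energy at B3LYP-D3(BJ)/def2-SVP in the gas phase of 75.5 kcal/mol below the complex of the two partners, with 1.59 Å for C9-C8 (bond order 1.01), 1.59 Å for C7-C1 (0.99). The point at 99% of that stretch is not the path's end: its energy stands 14.2 kcal/mol above the minimum at the product end of the path. The calculation finds a reaction energy that comes to -89.7 kcal/mol between the minima at the two ends of the path, in electronic energy at B3LYP-D3(BJ)/def2-SVP in the gas phase.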